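Reading the groups off `[H]/[N:3]=[C:9](\C)C[CH:8](O)[CH:2](C)[NH2:5]>>C[C:9]1([NH2:3])C[CH:8]1O.[H]/[N:5]=[CH:2]\C`: the chain carries an imine on one side and an amine on the other, with a hydroxyl group on the carbon next to the amine carbon. What changes in this step is this: a carbon-carbon bond forms, a hydrogen-nitrogen bond forms, a carbon-carbon bond breaks, a hydrogen-nitrogen bond breaks, a carbon-nitrogen single bond becomes a double bond and a carbon-nitrogen double bond becomes a single bond; the class of this step holds steps that start from one molecule, taken from two public data sets and computed anew, that share one pattern of such changes with it. The class takes in which changing bonds share an atom and leaves out all else in a structure; in size the members go up to 10 non-hydrogen atoms. The reactant is one open chain. C9 is the imine carbon: it bears a methyl group and is double-bonded to N3, which carries one hydrogen. A methylene carbon links C9 to C8, and C8 bears the hydroxyl group and one hydrogen. C2, bonded to C8, bears a methyl group, one hydrogen and N5, the amine nitrogen with its two hydrogens, of which H5 is one. C8-C2 breaks, and the chain comes apart into two molecules. C8-C9 forms. N5-H5 breaks and N3-H5 forms, and C8, C9, N3, H5, N5 and C2 make up a ring of six atoms at the saddle point. C2-N5 rises to a double bond and C9-N3 drops to a single bond. New in `C[C:9]1([NH2:3])C[CH:8]1O` is a three-membered ring of C8, C9 and the methylene carbon, and C9 now bears an amino group. The second product, `[H]/[N:5]=[CH:2]\C`, is an imine whose N5 now bears one hydrogen. One level throughout, B3LYP-D3(BJ)/def2-SVP, gas phase, geometries and harmonic frequencies included; in this class one molecule passes through the saddle point; each barrier is taken from the minimum at the reactant end of the path. No vibration is ever at rest; what all of them keep at absolute zero is the zero-point energy, and its change enters the barrier. The electronic barrier of this step, 70.1 kcal/mol, becomes 66.3 kcal/mol with zero-point energy: the correction amounts to -3.8 kcal/mol. Over 39 counted steps of the class: a median correction of -3.5 kcal/mol, -4.8 kcal/mol to -2.6 kcal/mol for four in five; this step's correction lies inside that range. A margin of 1.3 kcal/mol around the electronic barrier less 3.5 kcal/mol took in at least four in five of these steps: keep it for a further step. Tried on this step: 70.1 kcal/mol with 3.5 kcal/mol taken off comes to 66.6 kcal/mol; the calculation gives 66.3 kcal/mol: 0.3 kcal/mol off, inside the margin. This step's electronic barrier is better taken from ωB97M-V/def2-TZVP, which on the same geometries gives 80.2 kcal/mol.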